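`CO[B:9](OC)[CH2:1][C:2]#[C:6]c1ccncc1.[CH2:3]=[O:4]`

Start with the ring of six atoms in which the bonds change, C1, C2, C6, C3, O4 and B9, and read it off the reaction as drawn: `CO[B:9](OC)[CH2:1][C:2]#[C:6]c1ccncc1.[CH2:3]=[O:4]>>CO[B:9](OC)[O:4][CH2:3][C:6](c1ccncc1)=[C:2]=[CH2:1]`.

As drawn, from left to right, this step is a propargylboration of an aldehyde, in which the far end of the triple bond takes the carbonyl carbon over a ring of six.

What are the two molecules on the left? One is `CO[B:9]([CH2:1][C:2]#[C:6]c1ccncc1)OC`, a boronic ester. Its boron, B9, carries two methoxy groups and the methylene carbon C1, and the triple bond lies between C2 and C6. At C6, the far end of that triple bond, sits a pyridine ring, joined through the ring carbon opposite the ring nitrogen. The other molecule is `[CH2:3]=[O:4]`, formaldehyde, with a double bond between C3 and O4.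

And the right-hand side? You find one molecule, `[CH2:1]=[C:2]=[C:6]([CH2:3][O:4][B:9](OC)OC)c1ccncc1`, an allene with C2 at its centre and C1 and C6 as its two ends.

Which bonds are new? There are two. C6-C3 forms, joining the carbonyl carbon to the far alkyne carbon, and B9-O4 forms, placing the boron on the former carbonyl oxygen.

Which bond is gone? There is one: C1-B9 breaks, and C1 ends as the bare methylene end of the allene.

What happens to the bonds in between? C2-C1 rises to a double bond, C6-C2 goes from triple to double, and O4-C3 drops to a single bond.

What does the boron hold on the right? B9 holds three oxygen atoms: O4 and the two of the methoxy groups.

Geometries, harmonic frequencies and energies are all computed at B3LYP-D3(BJ)/def2-SVP in the gas phase; in this class two molecules become one; the two reaction energies told here are taken between the separate, relaxed molecules of the two sides, as the product side's energy less the reactant side's; free energies are for ideal gases at 298.15 K, each species at 1 atm.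

The electronic reaction energy of this step, -51.0 kcal/mol, becomes -34.7 kcal/mol in free energy: the correction amounts to +16.3 kcal/mol.

Two molecules end as one, so free motion has turned into vibration: the entropy term alone comes to +13.1 kcal/mol; the remaining +3.2 kcal/mol of the correction comes from zero-point energy and thermal enthalpy.

Over 22,021 computed steps of every class in which two molecules become one (up to 28 non-hydrogen atoms), the median correction is +18.1 kcal/mol, four in five from +16.1 kcal/mol to +19.7 kcal/mol; for a step whose class is not counted, that gives: electronic reaction energy plus 18.1 kcal/mol, margin 2.0 kcal/mol. The margin is too narrow for some kinds of joining, though, whose correction is only about 15 kcal/mol.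

For the 34 steps counted in this class alone the correction has a median of +15.9 kcal/mol and spans +14.8 kcal/mol to +16.7 kcal/mol in four cases of five; the step told here stands inside that range.

The finer rule puts the reaction energy in free energy of a further step of the class at its electronic reaction energy plus 15.9 kcal/mol, margin 1.1 kcal/mol, as far as that range reaches from the median; a margin here is on the correction alone, not on the reaction energy's own accuracy.

This step by the coarser rule: -32.9 kcal/mol, against -34.7 kcal/mol from the calculation, a gap of 1.8 kcal/mol, inside that rule's margin of 2.0 kcal/mol.

The class's rule yields -51.0 kcal/mol plus 15.9 kcal/mol, that is -35.1 kcal/mol, and leaves 0.4 kcal/mol to the computed -34.7 kcal/mol: inside the class's margin of 1.1 kcal/mol; here the class's rule comes nearer.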